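`C/[N+:5]([CH2-:9])=[CH:6]\C#N.C[CH:2]=[CH2:3]>>C[N:5]1[CH2:9][CH2:3][C@H:2](C)[C@@H:6]1C#N`

`C/[N+:5]([CH2-:9])=[CH:6]\C#N.CN(C)C(=O)[CH:2]=[CH2:3]>>CN(C)C(=O)[C@@H:2]1[C@H:6](C#N)[N:5](C)[CH2:9][CH2:3]1`

The pair shown is made of two reactions of a single class: each time, from left to right as drawn, a 1,3-dipolar cycloaddition of an azomethine ylide to an alkene.

One group separates the two reactions: the methyl member carries a methyl group on C2, the dimethylcarbamoyl member a dimethylcarbamoyl group on that atom. On the left-hand side of each stand two molecules. One, in both members, is an azomethine ylide: N5 bears a methyl group and a formal positive charge, its neighbour C9 is a methylene end with a formal negative charge, and N5 is double-bonded to C6, which carries the cyano group. The other is the alkene, with a double bond between C2 and the terminal carbon C3. On the right-hand side of each stands one molecule. It has a five-membered ring with one nitrogen in it. The new bonds are C6-C2 and C9-C3, two in each member, and they close that ring. C2-C3 drops to a single bond. The double bond between N5 and C6 is gone as well, and so are the two formal charges. The changed group sits directly on C2 on both sides: on the left on a carbon of the alkene double bond, on the right on a ring carbon, an end of both C6-C2 and C2-C3.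

The structures of reactants and products were optimised once, in the gas phase, and both media use them; two reaction energies within 1.0 kcal/mol of each other are too close to call; otherwise the more negative one is named as the lower; the level B3LYP-D3(BJ)/def2-SVP and electronic energy are common to the four reaction energies; either member's reaction energy is a difference between the separate, relaxed molecules of the two sides: right-hand side less left-hand side. The reaction energies in the gas phase are -56.8 kcal/mol (the methyl member) and -56.5 kcal/mol (the dimethylcarbamoyl member); with a difference of 0.3 kcal/mol no lower member is named. For the reaction energy in a conductor-like polarizable continuum model of toluene the calculation returns -54.5 kcal/mol for the methyl member and -53.4 kcal/mol for the dimethylcarbamoyl member: a difference of 1.1 kcal/mol, and the methyl member lies lower. Run the dimethylcarbamoyl member's reaction forwards and the methyl member's backwards, on paper: the energy of that exchange is the dimethylcarbamoyl member's reaction energy less the methyl member's. On going from the gas phase to the conductor-like model of toluene the reaction energy of the methyl member shifts by +2.3 kcal/mol, the one of the dimethylcarbamoyl member by +3.1 kcal/mol; with its sign, the difference is +0.3 kcal/mol before and +1.1 kcal/mol after the change, 0.8 kcal/mol apart. The count for this class covers 381 pairs built from 354 reactions: this change of medium shifts a reaction energy by 2.3 kcal/mol and the difference within a pair by 0.3 kcal/mol, median sizes; in eight pairs out of ten the difference changes by at most 0.5 kcal/mol; a lower member can be named in the gas phase in 298 pairs: in the conductor-like model of toluene the same member is lower in 288, the other in none, and the call is too close in 10; the pairs counted for the class include this pair. If a pair is a new one of this class, the difference in the gas phase serves as the estimate in the conductor-like model of toluene, to within 0.5 kcal/mol eight times out of ten; the ranking is kept in 288 of 298 ranked pairs; for a single reaction energy the median shift is 2.3 kcal/mol: at least twice a difference's 0.3 kcal/mol; the 0.5 kcal/mol reflects how the differences scatter, not how accurate the continuum model is. This pair's own difference changes by 0.8 kcal/mol between the two settings, outside the rule's 0.5 kcal/mol; in the gas phase no lower member can be named, while in the conductor-like model of toluene the methyl member lies lower.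

How often such an estimate holds was counted on some computed cases of the class; for further cases it may hold less often.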